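In `CO[B:8](OC)[CH2:1][C:6]#[C:3]C.FC[CH:7]=[O:5]>>CO[B:8](OC)[O:5][C@H:7](CF)[C:3](C)=[C:6]=[CH2:1]`, the bonds to make are C3-C7 and B8-O5, and the bond to break is C1-B8. As drawn, from left to right, this step is a propargylboration of an aldehyde, in which the far end of the triple bond takes the carbonyl carbon over a ring of six. Partner A is `C[C:3]#[C:6][CH2:1][B:8](OC)OC`, which bears C1, C3, C6 and B8, and partner B is `[O:5]=[CH:7]CF`, which bears O5 and C7.

C1 is a methylene carbon between B8 and the triple bond, and C3, at the far end of that triple bond, carries a methyl group. B8 carries two methoxy groups. C7 carries a fluoromethyl group and is doubly bonded to O5. In the drawn product, C6-C1 rises to a double bond and O5-C7 drops to a single bond, and two double bonds run from C3 through C6 to C1.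

What does the saddle point look like? There the reacting atoms C1, C6, C3, C7, O5 and B8 form a ring of six, and the optimised structure has 2.24 Å for C3-C7 and 1.57 Å for B8-O5 and 1.74 Å for C1-B8 at the transition state. The bond that has to break starts from a C1-B8 distance of 1.60 Å at the reactant end of the path. The two new bonds end at a C3-C7 distance of 1.53 Å at the product end of the path and a B8-O5 distance of 1.37 Å.

How far has each bond come on its way? Bond orders are Wiberg bond orders in the IAO basis and charges are IAO charges, at B3LYP-D3(BJ)/def2-SVP. B8-O5 has covered 61% of the way to its product bond order at the transition state, while C3-C7 has covered 29% of the way to its product bond order. C1-B8 has covered 27% of the way to its product bond order. As for the sequence, along the path C1-B8 lags behind B8-O5, and at the transition state, B8-O5 is further along than C3-C7.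

Where between reactant and product does this structure lie? On average the three forming and breaking bonds stand at 39% of their change in bond order at the transition state, and this is an early transition state. Does the path pause anywhere on the way? The path runs in one stage, with a synchronicity of 0.72 at the transition state.

Which partner gives electrons? Two orbital gaps can be set side by side: the gap from the HOMO of partner B to the LUMO of partner A at B3LYP-D3(BJ)/def2-SVP, 8.7 eV, is larger than the gap from the HOMO of partner A to the LUMO of partner B at B3LYP-D3(BJ)/def2-SVP, 5.0 eV. Next comes the charge on each molecule: partner B has given up 0.06 e of charge at the transition state, and partner A has taken up 0.06 e of charge at the transition state.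

How high is the climb to this structure? The setting, unless another is named: electronic energy, ωB97M-V/def2-TZVP//B3LYP-D3(BJ)/def2-SVP, the gas phase, with a barrier measured from the complex of the two partners. The calculation gives a 13.7 kcal/mol barrier in electronic energy above the complex of the two partners at ωB97M-V/def2-TZVP//B3LYP-D3(BJ)/def2-SVP in the gas phase.

Where does the step end? The path closes with a reaction energy that comes to -36.5 kcal/mol in electronic energy between the minima at the two ends of the path at ωB97M-V/def2-TZVP//B3LYP-D3(BJ)/def2-SVP in the gas phase.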